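I start with the rings. `C[c:3]1ccc[n:6][c:2]1-[n:7]1[cH:1]cn[c:4]1[S@@+:5]([O-])Cc1ccccc1-n1cccc1`, molecule A, is a pyridine ring joined to an imidazole ring through N7-C2. The imidazole holds a sulfur atom that carries an oxygen and a benzyl group, and the benzene ring of that group bears a pyrrole ring. `c1(ccc(C)cc1)-c1noc([CH2:11][S:10][c:21]2[n:16]([c:8]([cH:13][n:18]2)-[c:12]2ccnc[cH:20]2)-[c:15]2[cH:19]ccc[c:9]2[CH3:17])n1`, molecule B, is a benzene ring joined to an imidazole ring through N16-C15. Its imidazole holds a pyridine ring at C8. Its sulfur atom, S10, carries no oxygen and leads through a methylene group to an oxadiazole ring with a tolyl group.

What is alike? In both, the axis leaves an imidazole nitrogen and ends on a carbon of an aromatic ring. What differs? The partner ring is pyridine in molecule A and benzene in molecule B. The groups around the axis differ too.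

In each the step is a turn around the bond between two aromatic rings, by way of the flat form. Start and end carry the same bonds in both drawings, and only the shape changes. The origin of both energies and geometries is OrbMol v2, which is a neural network potential. For each molecule I sort the neighbours of the axis into edges, then see which atom must pass which.

Molecule A comes first. Of the four atoms beside the axis of molecule A, C4 bears a sulfur substituent, C1 bears a hydrogen, C3 bears a methyl group and N6 is bare. In the flat form of molecule A C4 lines up with N6, and C1 with C3. Each edge holds a single group. Now I follow the path. The twist of one ring against the other of molecule A goes from about 70° in the first minimum to 1° in the transition structure and to about 60° in the second minimum. Where C4 of molecule A passes N6, S5···N6 closes to 2.67 Å at the saddle.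

Molecule B comes next. Next to the axis of molecule B, C8 bears an aryl ring, C21 bears a sulfur substituent, C19 bears a hydrogen and C9 bears a methyl group. At the saddle point C21 of molecule B faces C19 and C8 faces C9. Here the edge of C8 and C9 holds a group on both atoms, and I watch that edge. The angle between the two ring planes of molecule B reads 12° at the transition state, against about 80° in the first minimum and about 65° in the second minimum. At the transition state the dihedral angle C21-N16-C15-C9 of molecule B comes to -179°. N16-C15 of molecule B moves from 1.43 Å through 1.46 Å at the saddle to 1.43 Å. Where C21 of molecule B passes C19, S10···H19 closes to 2.34 Å in the transition structure. On the edge where C8 of molecule B faces C9, the closest contact at the saddle point is C12···H17 at 2.43 Å. I also check the arms attached to the imidazole. The group joined through S10-C21 of molecule B turns as well. The torsion C11-S10-C21-N18 of molecule B is -100° at the saddle. C8-C12 of molecule B turns as well on the way.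

Now I turn to the energies. Which molecule pays the higher toll?

The measure is gas-phase electronic energy, from the first minimum. The computation finds an 8.6 kcal/mol barrier for molecule A and a 31.7 kcal/mol barrier for molecule B. Each barrier comes from one starting conformer only. Next I compare the ends of the paths. The end of molecule A lies 1.2 kcal/mol above the start. The end of molecule B lies 1.4 kcal/mol above the start. I also note a barrier of 30.3 kcal/mol for the way back of molecule B.

A word on the method comes here. The potential imitates ωB97M-V in def2-TZVPD. The count of paths is simple. Each molecule has one located transition state here, and more may exist. Now I set the barriers side by side. Molecule B has the higher barrier, 23.1 kcal/mol above that of molecule A. One caution stays with me. These are different molecules, so a gap in barrier need not come from the axis alone.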